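In `N#CC[N:9]=[N+:5]=[N-:8].CC(=O)[C:4](C)=[CH2:7]>>CC(=O)[C@:4]1(C)[N:8]=[N:5][N:9](CC#N)[CH2:7]1`, a cyanomethyl group sits on N9 of the azide chain, while C4 of the alkene carries a methyl group and an acetyl group and C7 is an unsubstituted methylene end. The step drawn here, read from left to right, is a 1,3-dipolar cycloaddition of an azide to an alkene. On the left stand two molecules. One is azidoacetonitrile, its azide unit drawn with a positive formal charge on the central N5 and a negative formal charge on the terminal N8. The other is a ketone whose carbonyl carbon is bonded directly to C4, which is joined to C7 by a carbon-carbon double bond. On the right stands one molecule with no formal charges: a five-membered ring of C4, N8, N5, N9 and C7, in which N8 is doubly bonded to N5. Two bonds form. N9-C7 joins the azide nitrogen bearing the cyanomethyl group to the methylene carbon, and N8-C4 joins the terminal azide nitrogen to the carbon bearing the methyl and acetyl groups. No bond breaks in the drawing: C7-C4 drops to a single bond, and N9-N5 drops to a single bond. C4 is a stereocentre in the product, its four different substituents being the methyl group, the acetyl group, N8 and C7. Reaction energies are differences between the separate, relaxed molecules of the two sides; electronic energies in the gas phase are used throughout; the two levels differ in how the energy is computed, not in the structures: the geometries are those of B3LYP-D3(BJ)/def2-SVP. This step's reaction energy is -30.0 kcal/mol at B3LYP-D3(BJ)/def2-SVP and -22.9 kcal/mol at B3LYP-D3(BJ)/def2-TZVP; the shift is +7.1 kcal/mol. For this class (636 counted steps), shifts run from +6.1 kcal/mol to +8.1 kcal/mol in eight cases of ten, with a median of +6.8 kcal/mol; among those counted, this step lies inside that span. On a further step of the class, the reaction energy at B3LYP-D3(BJ)/def2-TZVP is estimated as the one at B3LYP-D3(BJ)/def2-SVP plus 6.8 kcal/mol, usually to within 1.3 kcal/mol, as far as that span reaches from the median; the margin tells how well the one level can stand in for the other in this class, not how accurate either is. For this step the rule yields -30.0 kcal/mol plus 6.8 kcal/mol, that is -23.2 kcal/mol; the value computed at B3LYP-D3(BJ)/def2-TZVP is -22.9 kcal/mol, a gap of 0.3 kcal/mol, inside the margin.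

How often such an estimate holds was counted on some computed cases of the class; for further cases it may hold less often.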